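The reacting ends of the chain in `O=[C:8]=[CH:4]/[CH:1]=[C:9](/c1ncco1)[CH:2]=[CH2:5]` are C8, the ketene carbon that bears the oxygen and is double-bonded to C4, and C5, the terminal methylene carbon of the vinyl group on C9. An oxazole ring stands on C9, bonded through the ring carbon that lies between its nitrogen and its oxygen, and C9 also carries that vinyl group and a double bond to C1. The product is `O=[C:8]1[CH2:5][CH:2]=[C:9](c2ncco2)[CH:1]=[CH:4]1`. The step drawn here, read from left to right, is a six-electron ring closure of a dienylketene to a cyclohexa-2,4-dienone. The reactant is an open-chain ketene whose carbon chain also holds the double bonds C1-C9 and C2-C5, and the product is a cyclic ketone. C8-C5 forms as the new bond and closes the ring through C8, C4, C1, C9, C2 and C5. C8-C4 drops to a single bond. C1-C9 drops to a single bond. C2-C5 drops to a single bond. C4-C1 rises to a double bond. C9-C2 rises to a double bond. In the product, C8 is a ketone carbon bonded to oxygen, C4 and C5, and C5 is the saturated carbon of the new ring, flanked by C8 and C2. C4, C1 and C2 each bear one hydrogen, C5 bears two, and C8 and C9 bear none. All energies are electronic energies in the gas phase; reaction energies are differences between the minima at the two ends of the path; the geometries come from B3LYP-D3(BJ)/def2-SVP and stay the same at both levels. The reaction energy of this step is -27.9 kcal/mol at B3LYP-D3(BJ)/def2-SVP, -25.3 kcal/mol at B3LYP-D3(BJ)/def2-TZVP, a shift of +2.6 kcal/mol. In this class, with 67 steps counted, the median shift is +2.7 kcal/mol, with eight of ten between +2.2 kcal/mol and +3.1 kcal/mol; this step, one of those counted, lies inside that span. As to a further step of the class, add 2.7 kcal/mol to its reaction energy at B3LYP-D3(BJ)/def2-SVP to estimate the one at B3LYP-D3(BJ)/def2-TZVP, give or take 0.5 kcal/mol, that span's farthest reach from its median; such a margin covers the move from one level to the other and says nothing of the error left at the second. This step by the rule: -27.9 kcal/mol plus 2.7 kcal/mol comes to -25.2 kcal/mol, against -25.3 kcal/mol at B3LYP-D3(BJ)/def2-TZVP, a gap of 0.1 kcal/mol, inside the margin.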